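I start from the step as drawn: `CC[S@+:8]([CH2:9][CH3:6])[CH-:4]c1ccncc1>>[CH2:6]=[CH2:9].CC[S:8][CH2:4]c1ccncc1`.

One bond forms, H6-C4. Two bonds break, H6-C6 and C9-S8. C6-C9 rises to a double bond. I check the atoms. C4 carries the formal negative charge and bears the pyridine ring. S8 carries the formal positive charge and is bonded to C4. S8 also holds two ethyl groups, and C9 and C6 make up one of them. H6 sits on C6, the end carbon of that group. So H6 moves from C6 to C4, and the C9 and C6 unit leaves as ethene. S8 keeps C4 and the other ethyl group. As drawn, from left to right, this step is an alpha',beta elimination of a free sulfonium ylide over five centres, the ylide carbon taking the beta hydrogen, giving an alkene and a sulfide.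

Now the energies. The saddle point and the minima on both sides were optimised at B3LYP-D3(BJ)/def2-SVP. Every other level is a single point on those geometries. I count five such levels. How high is the barrier at each one? How far does it differ from level to level? What happens to the reaction energy?

For the count, barriers are counted from the reactant at its lowest located minimum; unless something else is named they are given in electronic energy, in the gas phase, at B3LYP-D3(BJ)/def2-SVP.

I take the shifts first, one functional after another, one basis set after another. First single point: with B3LYP-D3(BJ)/def2-SVP as the reference, B3LYP/def2-SVP//B3LYP-D3(BJ)/def2-SVP moves the barrier, counted from the reactant at its lowest located minimum, by no more than 1.0 kcal/mol, which counts as about the same, in electronic energy in the gas phase. Second single point: with B3LYP-D3(BJ)/def2-SVP as the reference, B3LYP-D3(BJ)/6-31G(d)//B3LYP-D3(BJ)/def2-SVP moves the barrier, counted from the reactant at its lowest located minimum, by no more than 0.8 kcal/mol, which counts as about the same, in electronic energy in the gas phase. Noted, and on to a third level: with B3LYP-D3(BJ)/def2-SVP as the reference, PBE0-D3(BJ)/def2-TZVP//B3LYP-D3(BJ)/def2-SVP gives a barrier, counted from the reactant at its lowest located minimum, that is 6.1 kcal/mol higher, in electronic energy in the gas phase. Fourth single point: with B3LYP-D3(BJ)/def2-SVP as the reference, ωB97X-D/def2-SVP//B3LYP-D3(BJ)/def2-SVP gives a barrier, counted from the reactant at its lowest located minimum, that is 5.4 kcal/mol higher, in electronic energy in the gas phase. The fifth stays with that functional and changes the basis set: with B3LYP-D3(BJ)/def2-SVP as the reference, ωB97X-D/def2-TZVP//B3LYP-D3(BJ)/def2-SVP gives a barrier, counted from the reactant at its lowest located minimum, that is 9.3 kcal/mol higher, in electronic energy in the gas phase.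

Now the barriers themselves, in the same order. Keeping the structures of the saddle point and of the minima on both sides as B3LYP-D3(BJ)/def2-SVP gave them, the barrier in electronic energy above the reactant at its lowest located minimum in the gas phase is 15.3 kcal/mol at B3LYP-D3(BJ)/def2-SVP, 16.3 kcal/mol at B3LYP/def2-SVP, 16.1 kcal/mol at B3LYP-D3(BJ)/6-31G(d), 21.4 kcal/mol at PBE0-D3(BJ)/def2-TZVP, 20.7 kcal/mol at ωB97X-D/def2-SVP and 24.6 kcal/mol at ωB97X-D/def2-TZVP.

My last question is the reaction energy, again in the same order of levels. I begin with a -16.6 kcal/mol reaction energy at B3LYP-D3(BJ)/def2-SVP in the gas phase, in electronic energy, between the separate, relaxed molecules of the two sides. I write down a -20.8 kcal/mol reaction energy at B3LYP/def2-SVP//B3LYP-D3(BJ)/def2-SVP in the gas phase, in electronic energy, between the separate, relaxed molecules of the two sides. Next comes a -18.5 kcal/mol reaction energy at B3LYP-D3(BJ)/6-31G(d)//B3LYP-D3(BJ)/def2-SVP in the gas phase, in electronic energy, between the separate, relaxed molecules of the two sides. Then I note a -9.3 kcal/mol reaction energy at PBE0-D3(BJ)/def2-TZVP//B3LYP-D3(BJ)/def2-SVP in the gas phase, in electronic energy, between the separate, relaxed molecules of the two sides. Beside it goes a -17.6 kcal/mol reaction energy at ωB97X-D/def2-SVP//B3LYP-D3(BJ)/def2-SVP in the gas phase, in electronic energy, between the separate, relaxed molecules of the two sides. The list closes with a -15.9 kcal/mol reaction energy at ωB97X-D/def2-TZVP//B3LYP-D3(BJ)/def2-SVP in the gas phase, in electronic energy, between the separate, relaxed molecules of the two sides.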